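Take a look at today's reaction with me: `c1c(c(C(/[CH:1]=[CH:5]/C(c2c(cc(O)cc2O)O)=O)=O)c(cc1O)O)O.[CH:8]1C[CH:6]=[CH:2][CH:3]=1>>Oc1c(C([C@@H:5]2[C@H:1]([C@H:8]3[CH:3]=[CH:2][C@@H:6]2C3)C(=O)c2c(O)cc(O)cc2O)=O)c(cc(c1)O)O`.

What caught the forecaster's eye on seeing these structures? The forecaster thought that a reactive, locked diene should add readily across the C5-C1 double bond. And what about the two ketone groups on that alkene? The forecaster reasoned that each carbonyl oxygen would be tied to an ortho hydroxyl group and that this would make the carbonyl groups more electron-withdrawing. It thought the trihydroxyphenyl rings should give back part of that gain.

Now ask yourself how the two new bonds would compare at the saddle point. The forecaster reasoned that the two ends of the alkene would differ only through the placing of their carbonyl groups. It judged that the carbonyl group on C1 should overlap better with the diene and polarise the alkene more strongly. The forecaster concluded that C5 should be the more electrophilic end. The forecaster expected C5-C6 to be shorter than C1-C8. It thought the carbonyl group on C5 would pull against that difference.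

And how high would the barrier be? The forecaster reasoned that an alkene with two carbonyl groups should be a ready partner for cyclopentadiene. It argued that contact between the diene and the large aroyl groups should help in the gas phase. It judged that some conjugation between the alkene and the carbonyl groups would be lost at a bearable cost.

Now turn to the calculation, and keep the drawn structures in front of you. In the reactants C5 and C1 share a double bond, and C6, C2, C3 and C8 are the four diene carbons of the cyclopentadiene. Two bonds form between the partners, C5-C6 and C1-C8. In the product C5-C1, C6-C2 and C3-C8 are single bonds, and C2-C3 is a double bond.

Read left to right, the step is a Diels-Alder reaction.

The origin of the geometries and energies is OrbMol v2, which is a neural network potential. The potential approximates ωB97M-V with def2-TZVPD. A small network trained on like steps at the potential's target DFT level corrected both geometries and energies.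

Energies are gas-phase electronic energy, counted from the separate molecules.

GFN2-xTB provided both the charges and the Wiberg bond orders.

What do the two sides of the step give you? This step has a -31.9 kcal/mol reaction energy, between the isolated, relaxed molecules of the two sides.

And the height of the climb? The calculation yields an activation barrier of 6.4 kcal/mol. The blind guess of 7.0 kcal/mol for the barrier proved 0.6 kcal/mol too high. The barrier belongs to a single starting conformer.

What does the product look like at its new bonds? It has C5-C6 of length 1.58 Å at the product end and a C1-C8 distance of 1.57 Å at the path's product end.

Now look at the transition state itself. Its two new contacts show C5-C6 with a bond order of 0.32 at the saddle point and C1-C8 with a bond order of 0.26. The alkene bond there has C5-C1 with a bond order of 1.42. Around the diene carbons you find C6-C2 with a bond order of 1.44, C2-C3 with a bond order of 1.40 and C3-C8 with a bond order of 1.48.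

What about the distances? The optimised structure shows C5-C6 at 2.16 Å at the saddle. The guess of 2.14 Å for C5-C6 was 0.02 Å too short.

On the other side of the alkene, the computed geometry has a C1-C8 separation of 2.29 Å in the transition structure. The guess of 2.36 Å for C1-C8 turned out 0.07 Å too long.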